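I start with what is drawn. One molecule is `C/[CH:8]=[N+:2](/C)[O-:4]`. C8 carries a methyl group and one hydrogen, and it is double-bonded to N2. N2 carries the formal plus charge, a methyl group of its own and O4. O4 carries the formal minus charge. The reacting ends of this molecule are C8 and O4, with N2 between them. The other molecule is `CO[C:5](C)=[CH2:3]`. C3 is a bare methylene end. C5 carries two groups, a methoxy group and a methyl group. C3 and C5 are joined by a double bond, and they are the reacting atoms here.

I commit to the ring. Each end of one molecule must bond to an end of the other. Two bonds form, and a ring of five atoms closes. There are two ways to pair the ends. In one, C8-C5 forms and O4-C3 forms: `C/[CH:8]=[N+:2](/C)[O-:4].CO[C:5](C)=[CH2:3]>>CO[C@@:5]1(C)[C@H:8](C)[N:2](C)[O:4][CH2:3]1`. In the other, C8-C3 forms and O4-C5 forms: `C/[CH:8]=[N+:2](/C)[O-:4].CO[C:5](C)=[CH2:3]>>CO[C@@:5]1(C)[O:4][N:2](C)[C@H:8](C)[CH2:3]1`. Either way, C8-N2 drops to a single bond, and so does the bond between C3 and C5.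

Each pairing also comes in two shapes, exo and endo, with the methyl group on C5 as the reference group. The substituted carbon is C5, and the names say what it bonds to. That gives four paths: the exo substituted carbon at carbon path, the endo substituted carbon at carbon path, the exo substituted carbon at oxygen path and the endo substituted carbon at oxygen path. Their products are `CO[C@]1(C)CON(C)[C@H]1C`, `CO[C@]1(C)CON(C)[C@@H]1C`, `CO[C@]1(C)C[C@@H](C)N(C)O1` and `CO[C@@]1(C)C[C@@H](C)N(C)O1`, in that sequence.

The forecaster reasoned that the methoxy and methyl groups on C5 would polarize the double bond. It reasoned that C3 would be the electron-rich end and that C5 would be the electron-poor end. The forecaster expected that C8 would pair with C3 and that O4 would land on C5. It thought that two oxygens on C5 would stabilize the product. It thought that C5 against C8 would force two substituted carbons together and mismatch the ends. It reasoned that exo should lie below endo in each pairing. It argued that no conjugating group would give endo any attraction. The forecaster expected that both carbon paths would lie above both oxygen paths, with their endo version highest.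

What follows is electronic energy at ωB97M-V/def2-TZVP on geometries from B3LYP-D3(BJ)/def2-SVP in the gas phase, with each barrier counted from the separated molecules, wherever nothing else is named. On the sequence of barriers, the blind forecast that the barriers would rise in the order the exo substituted carbon at oxygen path, the endo substituted carbon at oxygen path, the exo substituted carbon at carbon path and the endo substituted carbon at carbon path holds as far as the calculation tells them apart: in rising order of the barrier in electronic energy above the separated molecules at ωB97M-V/def2-TZVP//B3LYP-D3(BJ)/def2-SVP in the gas phase: the exo substituted carbon at oxygen path, 16.1 kcal/mol, and the endo substituted carbon at oxygen path, 16.5 kcal/mol, about the same; the exo substituted carbon at carbon path, 25.5 kcal/mol; the endo substituted carbon at carbon path, 27.0 kcal/mol.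

Now I follow each path to its transition state. By bond order is meant the Wiberg bond order in the IAO basis, at B3LYP-D3(BJ)/def2-SVP.

I take the carbon pairing, exo. Here the new bonds stand at 2.13 Å for C8-C5 and 2.10 Å for O4-C3 at the transition state of the exo substituted carbon at carbon path. How far have they come? On average the two forming bonds stand at 41% of their change in bond order. As for its place on the path, the transition state of the exo substituted carbon at carbon path is central.

I switch to endo in the same pairing. The new bonds stand at 2.17 Å for C8-C5 and 2.02 Å for O4-C3 at the transition state of the endo substituted carbon at carbon path. On average the two forming bonds stand at 44% of their change in bond order. I note its place as well: the transition state of the endo substituted carbon at carbon path is central.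

Now the oxygen pairing, exo. I find 2.14 Å for C8-C3 and 2.26 Å for O4-C5 at the transition state of the exo substituted carbon at oxygen path. On average the two forming bonds stand at 35% of their change in bond order. On position, the transition state of the exo substituted carbon at oxygen path is early.

Endo in this pairing comes to 2.15 Å for C8-C3 and 2.26 Å for O4-C5 at the transition state of the endo substituted carbon at oxygen path. On average the two forming bonds stand at 34% of their change in bond order. Its position I note too: the transition state of the endo substituted carbon at oxygen path is early.

I set the four transition states side by side for evenness. In rising order of the synchronicity at the transition state: the endo substituted carbon at oxygen path, 0.80, and the exo substituted carbon at oxygen path, 0.80, about the same; the exo substituted carbon at carbon path, 0.95, and the endo substituted carbon at carbon path, 1.00, about the same.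

Back to the barriers, one gap at a time. Inside the oxygen pairing, the barrier in electronic energy above the separated molecules at ωB97M-V/def2-TZVP//B3LYP-D3(BJ)/def2-SVP in the gas phase of the endo substituted carbon at oxygen path and that of the exo substituted carbon at oxygen path lie 0.4 kcal/mol apart, which counts as about the same. The exo substituted carbon at oxygen path and the endo substituted carbon at oxygen path lie too close to name a winner. Across the two pairings on the exo side, the barrier in electronic energy above the separated molecules at ωB97M-V/def2-TZVP//B3LYP-D3(BJ)/def2-SVP in the gas phase of the exo substituted carbon at oxygen path lies 9.4 kcal/mol below that of the exo substituted carbon at carbon path. Another gap remains: the barrier in electronic energy above the separated molecules at ωB97M-V/def2-TZVP//B3LYP-D3(BJ)/def2-SVP in the gas phase of the endo substituted carbon at carbon path lies 10.9 kcal/mol above that of the exo substituted carbon at oxygen path.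

Does the mean share of bond change at the transition state go along with the barrier here?

Among the four paths, in every pair that differs in both, the lower barrier in electronic energy above the separated molecules at ωB97M-V/def2-TZVP//B3LYP-D3(BJ)/def2-SVP in the gas phase goes with the smaller mean share of their change in bond order that the two forming bonds have made at the transition state; in one further pair the barrier differs though that share does not.

Now the reaction energies. In rising order of the reaction energy in electronic energy between the separate, relaxed molecules of the two sides at ωB97M-V/def2-TZVP//B3LYP-D3(BJ)/def2-SVP in the gas phase: the endo substituted carbon at oxygen path, -35.2 kcal/mol, and the exo substituted carbon at oxygen path, -35.0 kcal/mol, about the same; the endo substituted carbon at carbon path, -24.2 kcal/mol, and the exo substituted carbon at carbon path, -24.0 kcal/mol, about the same.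

Does the reaction energy go along with the barrier here?

Among the four paths, in every pair that differs in both, the lower barrier in electronic energy above the separated molecules at ωB97M-V/def2-TZVP//B3LYP-D3(BJ)/def2-SVP in the gas phase goes with the lower reaction energy between the separate, relaxed molecules of the two sides; in one further pair the barrier differs though the reaction energy does not.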